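Student: When `Cl[C:7]1=[CH:1]C[CH:8]=[CH:6]1` meets `CC(=O)OC[CH:5]=[O:9]`, which bonds have to change, and in how many ways can the two molecules join?

Tutor: Begin with the bonds. The ring carries two double bonds, C7-C1 and C8-C6, with the chlorine on C7 and a methylene group bridging C1 and C8. The second molecule brings the double bond C5-O9, and C5 also carries the acetoxymethyl group. Whichever way the molecules join, C5-O9 drops to a single bond, C7-C1 and C8-C6 each drop to a single bond, and C6-C7 rises to a double bond. The two ends of the diene, C1 and C8, each take one new bond, one to C5 and the other to O9. That choice is the fork. In the para reaction, `Cl[C:7]1=[CH:1]C[CH:8]=[CH:6]1.CC(=O)OC[CH:5]=[O:9]>>CC(=O)OC[C@H:5]1[C@@H:8]2C[C@@H:1]([C:7](Cl)=[CH:6]2)[O:9]1`, C8-C5 forms and C1-O9 forms. In the meta reaction, `Cl[C:7]1=[CH:1]C[CH:8]=[CH:6]1.CC(=O)OC[CH:5]=[O:9]>>CC(=O)OC[C@H:5]1[C@@H:1]2C[C@@H:8]([CH:6]=[C:7]2Cl)[O:9]1`, C1-C5 forms and C8-O9 forms.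

Each connection comes in an endo and an exo form, with the acetoxymethyl group as the reference group. That gives four paths, named endo para, exo para, endo meta and exo meta, and their products are `CC(=O)OC[C@@H]1O[C@H]2C[C@@H]1C=C2Cl`, `CC(=O)OC[C@@H]1O[C@@H]2C[C@H]1C=C2Cl`, `CC(=O)OC[C@@H]1O[C@@H]2C=C(Cl)[C@H]1C2` and `CC(=O)OC[C@H]1O[C@@H]2C=C(Cl)[C@H]1C2`. At each transition state the reacting atoms form a ring of six atoms.

Three questions are open. How far have the new bonds come on each path? How high is each barrier? And on the meta paths, which new bond has come further?

One note for what comes next: bond orders are Wiberg bond orders in the IAO basis and charges are IAO charges, at B3LYP-D3(BJ)/def2-SVP.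

Start with the para connection. The optimised saddle point has 1.97 Å for C8-C5 and 2.06 Å for C1-O9 at the transition state of the endo para path, along with a charge of -0.46 e on O9. Its exo partner comes to 1.99 Å for C8-C5 and 2.08 Å for C1-O9 at the transition state of the exo para path, with a charge of -0.47 e on O9.

Now the meta connection, where C1 bonds to C5 and C8 bonds to O9. The endo form shows 1.96 Å for C1-C5 and 2.09 Å for C8-O9 at the transition state of the endo meta path, with a charge of -0.48 e on O9. The exo form shows 1.94 Å for C1-C5 and 2.15 Å for C8-O9 at the transition state of the exo meta path, with a charge of -0.49 e on O9. Where do these saddle points stand along their paths? The transition state is central in all four paths.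

Now the heights. Energies are given in electronic energy at ωB97M-V/def2-TZVP//B3LYP-D3(BJ)/def2-SVP in the gas phase and a barrier is counted from the separated molecules, unless something else is named. In rising order of the barrier in electronic energy above the separated molecules at ωB97M-V/def2-TZVP//B3LYP-D3(BJ)/def2-SVP in the gas phase: the endo meta path, 16.5 kcal/mol; the exo meta path, 18.3 kcal/mol; the endo para path, 19.6 kcal/mol; the exo para path, 21.3 kcal/mol. That row spans a range of 4.8 kcal/mol between the lowest and the highest value of the barrier in electronic energy above the separated molecules at ωB97M-V/def2-TZVP//B3LYP-D3(BJ)/def2-SVP in the gas phase in the series.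

Compare the two forms of the meta connection. The endo meta path is favoured over the exo meta path, of the paths computed, and in numbers, the barrier in electronic energy above the separated molecules at ωB97M-V/def2-TZVP//B3LYP-D3(BJ)/def2-SVP in the gas phase of the exo meta path lies 1.8 kcal/mol above that of the endo meta path. Across the fork, the barrier in electronic energy above the separated molecules at ωB97M-V/def2-TZVP//B3LYP-D3(BJ)/def2-SVP in the gas phase of the endo meta path lies 3.1 kcal/mol below that of the endo para path. Against the remaining path, the barrier in electronic energy above the separated molecules at ωB97M-V/def2-TZVP//B3LYP-D3(BJ)/def2-SVP in the gas phase of the endo meta path lies 4.8 kcal/mol below that of the exo para path.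

Which new bond has come further in the two meta saddle points? In the endo form, C1-C5 is further along than C8-O9 at the transition state of the endo meta path. In the exo form, C1-C5 is further along than C8-O9 at the transition state of the exo meta path.

What remains is the energy of the products relative to the starting molecules. In rising order of the reaction energy in electronic energy between the separate, relaxed molecules of the two sides at ωB97M-V/def2-TZVP//B3LYP-D3(BJ)/def2-SVP in the gas phase: the endo meta path, -14.3 kcal/mol, and the endo para path, -14.3 kcal/mol, and the exo meta path, -14.1 kcal/mol, and the exo para path, -13.4 kcal/mol, about the same.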